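`Fc1cc(F)cc([C:6]2=[CH:5][C@@H:7]3O[C@H:9]2[CH:8]=[CH:4]3)c1>>Fc1cc(F)cc([C:6]#[CH:5])c1.o1[cH:7][cH:4][cH:8][cH:9]1`

`FC(F)(F)[C:6]1=[CH:5][C@H:7]2O[C@@H:9]1[CH:8]=[CH:4]2>>FC(F)(F)[C:6]#[CH:5].o1[cH:7][cH:4][cH:8][cH:9]1`

As drawn, from left to right, either reaction is a retro-Diels-Alder loss of an alkyne from a 7-oxanorbornadiene to a furan.

The single change between the two structures is the group on C6: in the 3,5-difluorophenyl member it is a 3,5-difluorophenyl ring, attached through one ring carbon, and in the trifluoromethyl member it is a trifluoromethyl group, attached through its carbon. The rest of the reactant is the same bicycle in both. Bridgeheads: C7 and C9, one hydrogen each. Three bridges join them. One is the oxygen, bonded to both bridgeheads. One is the alkene C4=C8, with C4 on C7 and C8 on C9; both of its carbons carry a hydrogen. The third is the alkene C5=C6, with C5 on C7 and C6 on C9; C5 carries a hydrogen and C6 the varied group.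

Bond changes, the same for both members: two bonds break, C7-C5 and C9-C6, and no bond forms. Note the position: the varied group sits directly on a reacting atom, C6, one end of the breaking bond C9-C6. C6-C5, double in the reactant, is the triple bond of the alkyne. C4-C8 drops to a single bond, while C7-C4 and C8-C9 each rise to a double bond. The oxygen keeps both of its bonds.

Products: furan, identical for both members, with ring atoms O, C7, C4, C8 and C9, plus a terminal alkyne that carries the varied group on C6 and the hydrogen on C5.

A barrier means, for both members, the height above the reactant at its lowest located minimum; the level and the medium stay the same throughout: B3LYP-D3(BJ)/def2-SVP, in the gas phase; gaps of 1.0 kcal/mol or less are left uncalled; each structure is optimised at B3LYP-D3(BJ)/def2-SVP, and the harmonic frequencies are computed on it at the same level; for the free energies every molecule counts as an ideal gas at 1 atm and 298.15 K.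

The 3,5-difluorophenyl member's barrier stands at 35.0 kcal/mol and the trifluoromethyl member's at 35.4 kcal/mol in electronic energy, a gap of 0.4 kcal/mol: too close to call.

In free energy one finds a barrier of 30.9 kcal/mol for the 3,5-difluorophenyl member and of 32.1 kcal/mol for the trifluoromethyl member: the two lie 1.2 kcal/mol apart, and the 3,5-difluorophenyl member has the lower barrier.

Between electronic energy and free energy the two barriers move by -4.1 kcal/mol (the 3,5-difluorophenyl member) and -3.3 kcal/mol (the trifluoromethyl member); the gap between the two, counted as the trifluoromethyl member's barrier less the 3,5-difluorophenyl member's, changes from +0.4 kcal/mol to +1.2 kcal/mol, by 0.8 kcal/mol.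

Taking the counted pairs of the class together, 202 pairs of 157 reactions, by size, the median move is 3.7 kcal/mol for a barrier and 0.2 kcal/mol for a gap, and eight gaps of ten move by 0.5 kcal/mol or less; taken over the 95 pairs whose gap is called in electronic energy: the same order in free energy in 82, the other order in none, too close to call in 13; the class's count takes in this pair too.

When a further pair of the class is taken up, what the gap is in electronic energy serves as the estimate in free energy, and eight of ten stay within 0.5 kcal/mol of that; the barriers themselves move at least twice as far: 3.7 kcal/mol in the median against 0.2 kcal/mol; none of these numbers says how accurate the harmonic treatment is.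

The gap of this pair moves by 0.8 kcal/mol, which lies beyond the 0.5 kcal/mol that covers eight cases of ten; in electronic energy the two are too close to call; in free energy the 3,5-difluorophenyl member has the lower barrier.

How often such an estimate holds was counted on some computed cases of the class; for further cases it may hold less often.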